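What could the forecaster see? Only the drawn structures, the list of bonds that change, and the question asked. It saw no energy, no length, no bond order. I put myself in the same seat and read the structures.

The starting ring is `N[c:1]1[cH:7][c:2](=O)[nH][nH:9]1`. Five atoms make up the ring. C1 bears the amino group. C7 bears a hydrogen and sits between C1 and C2. C2 bears the carbonyl oxygen. Two ring nitrogens stand next to each other, and N9 is the one bonded to C1. The products are `N[C:1]#[CH:7]` and `O=[C:2]1N[NH:9]1`. I go through the changes one at a time. N9-C1 breaks. N9-C2 forms. C2-C7 breaks. That sets the two-carbon fragment free, with the amino group still on C1. What remains is a ring of three atoms, C2 and both nitrogens. The reacting atoms N9, C1, C7 and C2 form a ring of four at the transition state.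

Now the forecaster's reasoning. The forecaster reasoned that a delocalized ring is traded for a three-membered ring and an alkyne. It reasoned that both products should lie high in energy. The transition state should therefore look like them, it thought. The forecaster argued that the amino lone pair could push toward the growing triple bond as N9 leaves C1. It expected N9-C1 to be long at the saddle point, a bond mostly gone. The forecaster held that the carbonyl oxygen makes C2 attractive to N9. It also thought that closing the small ring onto that carbon would be awkward. The approach of N9 to C2 would have to be advanced, it reasoned, so that this new bond should already be short. On the barrier, the forecaster thought that several costs would be paid at once, and it expected a very large value.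

I turn to the geometry. In the ring I start from N9-C1 measuring 1.40 Å at the reactant end of the path and C2-C7 measuring 1.46 Å. The saddle point of the calculation shows 1.61 Å for N9-C2 and 1.59 Å for C2-C7 and 2.38 Å for N9-C1 at the transition state. For reference, the calculation gives N9-C2 measuring 1.40 Å at the product end of the path.

How far has each bond gone? One convention is needed: by bond order is meant the Wiberg bond order in the IAO basis, by charge the IAO charge, at B3LYP-D3(BJ)/def2-SVP. The calculation gives a bond order of 0.12 for N9-C1 at the transition state and a bond order of 0.67 for N9-C2. For the carbon-carbon bond of the ring it gives a bond order of 0.77 for C2-C7. Set side by side, the bond order of N9-C1 at the transition state, 0.12, is smaller than that of C2-C7, 0.77. In terms of progress, N9-C1 has made 89% of its change in bond order at the transition state, and N9-C2 has made 66% of its change in bond order. By the same count, C2-C7 has made 31% of its change in bond order. As for the sequence, along the path N9-C1 changes before C2-C7, and along the path N9-C2 changes before C2-C7. Over the whole set, on average the three forming and breaking bonds stand at 62% of their change in bond order at the transition state. The fragment that leaves shows a bond order of 2.00 for C1-C7. On the form of the profile, the path has a single stage.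

What happens to the charge on the migrating nitrogen? The calculation gives N9 with a charge of -0.26 e at the reactant end of the path. Then it gives N9 with a charge of -0.49 e at the transition state.

Now I need energies, and their convention comes with them: the level is M06-2X/def2-TZVP//B3LYP-D3(BJ)/def2-SVP in the gas phase and the energies are given in electronic energy, unless something else is named; a barrier is counted from the minimum at the reactant end of the path. The calculation gives a reaction energy of 83.9 kcal/mol in electronic energy between the minima at the two ends of the path at M06-2X/def2-TZVP//B3LYP-D3(BJ)/def2-SVP in the gas phase. For the climb it gives a barrier of 114.5 kcal/mol in electronic energy above the minimum at the reactant end of the path at M06-2X/def2-TZVP//B3LYP-D3(BJ)/def2-SVP in the gas phase.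

I take the guesses one by one. On the place of the saddle point: the blind forecast that the transition state would be late holds: this is a late transition state. On the new bond: the blind forecast of 1.65 Å for N9-C2 at the transition state came out 0.04 Å too long, which counts as a hit. On the bond from N9 to the amino-bearing carbon: the forecast of 2.05 Å for N9-C1 came out 0.33 Å too short. On the height: the blind forecast of 78.0 kcal/mol for the barrier in electronic energy above the minimum at the reactant end of the path at M06-2X/def2-TZVP//B3LYP-D3(BJ)/def2-SVP in the gas phase came out 36.5 kcal/mol too low.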